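`CC/[C:3](C)=[S+:7]/[O-:8].c1coc([C:4]#[CH:6])n1`

The position that varies in this series is C3, the carbon of the carbon-sulfur double bond. It carries a methyl group in every member, and its second group is tried as ethyl, cyclopropyl, methoxymethyl and cyanomethyl. The four sulfur compounds are `CC/C(C)=[S+]/[O-]`, `C/C(=[S+]\[O-])C1CC1`, `COC/C(C)=[S+]/[O-]` and `C/C(CC#N)=[S+]\[O-]`. The other reactant is the same throughout: `C#Cc1ncco1`, a terminal alkyne whose triple bond is attached to a five-membered ring of one oxygen, one nitrogen and three carbons. The point of attachment is the ring carbon between the oxygen and the nitrogen.

Written out for the ethyl member, the step is `CC/[C:3](C)=[S+:7]/[O-:8].c1coc([C:4]#[CH:6])n1>>CC[C@:3]1(C)[S:7][O:8][C:4](c2ncco2)=[CH:6]1`. All four members share this pattern of atoms. The sulfur compound brings the three-atom chain C3, S7, O8, drawn with a positive formal charge on S7 and a negative one on O8. The alkyne brings its two carbons: C4 bears the ring and C6 bears the hydrogen. Two bonds form, C3-C6 and O8-C4, and each joins one end of the chain to one end of the alkyne. C3 is thus joined to the carbon that bears the hydrogen, and O8 to the carbon that bears the ring. The reacting atoms of the transition state form a ring of five atoms in every member.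

The product of the ethyl member is `CC[C@@:3]1(C)[CH:6]=[C:4](c2ncco2)[O:8][S:7]1`. Its ring holds C3, S7, O8, C4 and C6, in that sequence. C3-S7 drops to a single bond, and C6-C4, drawn as a triple bond in the alkyne, is drawn as a double bond in the product. The formal charges on S7 and O8 are gone from the drawing. C3 now bears four different substituents: S7, C6, the methyl group and the varied group.

What differs between the members sits directly on C3, the atom that takes the new bond from C6. Through S7, C3 also lies two bonds from O8, the atom that takes the other new bond. The drawn structures allow two groupings. By the atom bonded to C3, ethyl, methoxymethyl and cyanomethyl all reach it through a methylene carbon, whereas cyclopropyl reaches it through a carbon of a closed ring of three carbons. By composition, ethyl and cyclopropyl hold only carbon and hydrogen, whereas methoxymethyl and cyanomethyl each hold a heteroatom. In methoxymethyl an oxygen stands on the methylene carbon, and that oxygen bears a methyl group. In cyanomethyl the methylene carbon bears a carbon triple-bonded to nitrogen.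

Two questions open the comparison. How high is the barrier in each member, and which other quantity changes from member to member along with it?

The barriers need a common footing. Energies are given in electronic energy at ωB97M-V/def2-TZVP//B3LYP-D3(BJ)/def2-SVP in the gas phase, unless something else is named, and a barrier is counted from the separated molecules. In rising order of the barrier in electronic energy above the separated molecules at ωB97M-V/def2-TZVP//B3LYP-D3(BJ)/def2-SVP in the gas phase: the cyclopropyl member, 22.9 kcal/mol, and the cyanomethyl member, 23.2 kcal/mol, and the ethyl member, 23.2 kcal/mol, and the methoxymethyl member, 23.7 kcal/mol, about the same. The width of the whole series comes out as a range of 0.8 kcal/mol between the lowest and the highest value of the barrier in electronic energy above the separated molecules at ωB97M-V/def2-TZVP//B3LYP-D3(BJ)/def2-SVP in the gas phase in the series.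

Now the reaction energy, which covers the whole change from the two reactants to the closed ring. In rising order of the reaction energy in electronic energy between the separate, relaxed molecules of the two sides at ωB97M-V/def2-TZVP//B3LYP-D3(BJ)/def2-SVP in the gas phase: the cyanomethyl member, -52.9 kcal/mol, and the methoxymethyl member, -52.6 kcal/mol, about the same; the cyclopropyl member, -51.5 kcal/mol, and the ethyl member, -51.2 kcal/mol, about the same.

The next quantities belong to the transition state itself, and they concern the two new bonds. The bond orders are of Wiberg's kind, in the IAO basis and the charges are IAO charges, at B3LYP-D3(BJ)/def2-SVP. Where on the path between the reactants and the product does the saddle point lie? The transition state is early in all four members. Which of the two new bonds has come further in each member?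

Starting from the ethyl compound, at the transition state of the ethyl member, O8-C4 is less advanced than C3-C6. In figures, C3-C6 has made 43% of its change in bond order at the transition state of the ethyl member, and O8-C4 has made 16% of its change in bond order. The cyclopropyl compound has its ring carbon on C3, and C3-C6 is further along than O8-C4 at the transition state of the cyclopropyl member. Here C3-C6 has made 41% of its change in bond order at the transition state of the cyclopropyl member, and O8-C4 has made 20% of its change in bond order. The methoxymethyl compound returns to a methylene carbon on C3, now with its oxygen attached. C3-C6 has made 42% of its change in bond order at the transition state of the methoxymethyl member, and O8-C4 has made 17% of its change in bond order. The cyanomethyl compound has the carbon-nitrogen triple bond at that place. C3-C6 has made 42% of its change in bond order at the transition state of the cyanomethyl member, and O8-C4 has made 17% of its change in bond order.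

How far apart do O8 and C4 stand at the saddle point in the four members? In rising order of the length of O8-C4 at the transition state: the cyclopropyl member, 2.34 Å; the methoxymethyl member, 2.46 Å, and the cyanomethyl member, 2.47 Å, about the same; the ethyl member, 2.55 Å.

The last quantity is the charge on the reacting atoms. O8 carries the negative formal charge in the drawn reactant and is one end of the new bond to C4. What charge does it hold at the transition state? The calculation has -0.74 e on O8 at the transition state of the ethyl member beside -0.72 e on O8 at the transition state of the cyclopropyl member. For the two groups that hold a heteroatom, it has -0.73 e on O8 at the transition state of the methoxymethyl member beside -0.72 e on O8 at the transition state of the cyanomethyl member. And what of C3, the atom that bears the varied group? In the two members made only of carbon and hydrogen, the optimised structures have -0.09 e on C3 at the transition state of the ethyl member and -0.09 e on C3 at the transition state of the cyclopropyl member. In the two members with a heteroatom, C3 carries -0.12 e on C3 at the transition state of the methoxymethyl member and -0.10 e on C3 at the transition state of the cyanomethyl member.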